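Start with what is drawn on the reacting atoms. In the diazo compound `C[C:7](C)=[N+:3]=[N-:1]`, C7 carries two methyl groups and is bonded to N3, and the chain ends in the bare terminal nitrogen N1. The partner is the terminal alkyne `CC(C)(C)C[C:2]#[CH:9]`. Its C9 bears only a hydrogen, while C2 bears the neopentyl group, a methylene leading straight to a tert-butyl group.

These two molecules can meet in two ways. One is the substituted carbon at nitrogen path, `C[C:7](C)=[N+:3]=[N-:1].CC(C)(C)C[C:2]#[CH:9]>>CC(C)(C)C[C:2]1=[CH:9][C:7](C)(C)[N:3]=[N:1]1`, where C7-C9 forms and N1-C2 forms. The other is the substituted carbon at carbon path, `C[C:7](C)=[N+:3]=[N-:1].CC(C)(C)C[C:2]#[CH:9]>>CC(C)(C)C[C:2]1=[CH:9][N:1]=[N:3][C:7]1(C)C`, where C7-C2 forms and N1-C9 forms. Both products are rings of five atoms. In both, C7-N3 drops to a single bond, and the triple bond of the alkyne is left as the double bond of the ring. The dimethyl carbon ends up beside the ring carbon with the hydrogen on the first path, and beside the carbon with the neopentyl group on the second. At the transition state of each path the reacting atoms form a ring of five atoms.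

The forecaster reasoned that the filled orbital of the diazo compound would meet the empty orbital of the alkyne. It reasoned that the empty orbital would have its larger lobe on C9 and that the nucleophilic C7 would bond there. N1 would then take C2. The forecaster argued that pairing C7 with the bare C9 should keep the large groups apart. The other pairing would bring the two methyl groups toward the neopentyl group. The forecaster expected that the orbital bias and the placing of the groups would reinforce each other. The forecaster expected that the substituted carbon at nitrogen path would have the lower barrier. It guessed a value for the gap as well.

Here the level is ωB97M-V/def2-TZVP//B3LYP-D3(BJ)/def2-SVP in the gas phase, energies are told in electronic energy and a barrier is measured from the separated molecules, save where something else is named. The blind forecast that the substituted carbon at nitrogen path would have the lower barrier holds: the barrier in electronic energy above the separated molecules at ωB97M-V/def2-TZVP//B3LYP-D3(BJ)/def2-SVP in the gas phase on the substituted carbon at nitrogen path, 12.6 kcal/mol, is lower than that on the substituted carbon at carbon path, 14.2 kcal/mol. As for the size of the gap, the blind forecast of 3.0 kcal/mol for the gap by which the substituted carbon at nitrogen path would lie below the other, both barriers taken in electronic energy above the separated molecules at ωB97M-V/def2-TZVP//B3LYP-D3(BJ)/def2-SVP in the gas phase, came out 1.4 kcal/mol too large, which counts as a hit.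

The substituted carbon at nitrogen path is favoured over the substituted carbon at carbon path, of the paths computed, and the barrier in electronic energy above the separated molecules at ωB97M-V/def2-TZVP//B3LYP-D3(BJ)/def2-SVP in the gas phase of the substituted carbon at nitrogen path lies 1.6 kcal/mol below that of the substituted carbon at carbon path.

What sets the two transition states apart? Bond orders are Wiberg bond orders in the IAO basis and charges are IAO charges, at B3LYP-D3(BJ)/def2-SVP. Next comes the position of each transition state on its path: the transition state is early in both paths. The two paths are about the same in the mean share of their change in bond order that the two forming bonds have made and the charge on C7, all at the transition state.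

Synchronicity is where the two part: the synchronicity at the transition state of the substituted carbon at carbon path, 0.94, is larger than that at the transition state of the substituted carbon at nitrogen path, 0.83. The charges on the atoms of the alkyne and on N1 can be laid side by side. The substituted carbon at nitrogen path shows N1 with a charge of -0.13 e at the transition state of the substituted carbon at nitrogen path, C9 with a charge of -0.27 e and C2 with a charge of -0.06 e. The substituted carbon at carbon path shows N1 with a charge of -0.11 e at the transition state of the substituted carbon at carbon path, C9 with a charge of -0.26 e and C2 with a charge of -0.07 e.

Beyond the transition states lie the two ring products, `CC(C)(C)CC1=CC(C)(C)N=N1` and `CC(C)(C)CC1=CN=NC1(C)C`. The reaction energy in electronic energy between the separate, relaxed molecules of the two sides at ωB97M-V/def2-TZVP//B3LYP-D3(BJ)/def2-SVP in the gas phase on the substituted carbon at nitrogen path, -59.6 kcal/mol, is lower than that on the substituted carbon at carbon path, -57.5 kcal/mol.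

For a second reading of the two barriers, the barrier in electronic energy above the separated molecules at B3LYP-D3(BJ)/def2-SVP in the gas phase on the substituted carbon at nitrogen path, 9.9 kcal/mol, is lower than that on the substituted carbon at carbon path, 11.4 kcal/mol.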